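`C[C@H:9](c1ccco1)[c:3]1[n:8][o:6][c:4](=O)[o:7]1`

The starting material holds a five-membered ring with a carbonyl group on it. Going round the ring, the atoms are C3, N8, O6, C4 and O7. C4 carries the carbonyl oxygen, and C3 carries the side chain through C9. That carbon bears a hydrogen, a methyl group and a furan ring. The step as drawn is `C[C@H:9](c1ccco1)[c:3]1[n:8][o:6][c:4](=O)[o:7]1>>C[C@H:9](c1ccco1)[N:8]=[C:3]=[O:7].O=[C:4]=[O:6]`.

The step drawn here, read from left to right, is a loss of carbon dioxide from a dioxazolone to an isocyanate (the Lossen type).

Reading the two sides against each other, C9-N8 forms, while C9-C3, N8-O6 and C4-O7 break. C3-O7 rises to a double bond, and so does O6-C4. The side chain therefore moves from C3 to N8, and C4 leaves with its two oxygens.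

How hard should that be? The forecaster reasoned that several bonds must stretch at once. It reasoned that the alkyl group needs to reach a bridging position over N8. The forecaster expected a strongly downhill reaction. It reasoned that two very stable cumulated molecules would form. It reasoned that a weak nitrogen-oxygen bond would be traded for strong carbon-oxygen and carbon-nitrogen double bonds, mistakenly counting as a gain the carbon-nitrogen double bond that the dioxazolone already has. It expected the released molecule to add to that payoff.

Now for real numbers, and first the ground rules: the level is ωB97M-V/def2-TZVP//B3LYP-D3(BJ)/def2-SVP in the gas phase and the energies are given in electronic energy, unless something else is named; a barrier is counted from the reactant at its lowest located minimum. On that footing the calculation has a barrier of 41.5 kcal/mol in electronic energy above the reactant at its lowest located minimum at ωB97M-V/def2-TZVP//B3LYP-D3(BJ)/def2-SVP in the gas phase.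

The blind forecast of 33.0 kcal/mol for the barrier in electronic energy above the reactant at its lowest located minimum at ωB97M-V/def2-TZVP//B3LYP-D3(BJ)/def2-SVP in the gas phase came out 8.5 kcal/mol too low.

A chemist planning a reaction will ask which kind of energy that figure is, so take the same saddle point through the kinds in turn. With zero-point energy included, the step has a barrier of 38.3 kcal/mol in electronic energy with zero-point energy above the reactant at its lowest located minimum at ωB97M-V/def2-TZVP//B3LYP-D3(BJ)/def2-SVP in the gas phase. Enthalpy brings a barrier of 39.0 kcal/mol in enthalpy above the reactant at its lowest located minimum at ωB97M-V/def2-TZVP//B3LYP-D3(BJ)/def2-SVP in the gas phase. The harmonic free energy comes next, with a barrier of 37.6 kcal/mol in free energy (harmonic, 1 atm) above the reactant at its lowest located minimum at ωB97M-V/def2-TZVP//B3LYP-D3(BJ)/def2-SVP in the gas phase. Treating the low modes after Grimme gives a barrier of 37.7 kcal/mol in free energy (low modes after Grimme, 1 atm) above the reactant at its lowest located minimum at ωB97M-V/def2-TZVP//B3LYP-D3(BJ)/def2-SVP in the gas phase.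

The standard state of a free energy for a dissolved species is the agreed concentration at which that species is taken to stand. Changing to that reference, the harmonic treatment gives a barrier of 37.6 kcal/mol in free energy (harmonic, 1 M) above the reactant at its lowest located minimum at ωB97M-V/def2-TZVP//B3LYP-D3(BJ)/def2-SVP in the gas phase. The Grimme treatment on the same reference gives a barrier of 37.7 kcal/mol in free energy (low modes after Grimme, 1 M) above the reactant at its lowest located minimum at ωB97M-V/def2-TZVP//B3LYP-D3(BJ)/def2-SVP in the gas phase.

There is also the question of where the count begins. The path has a minimum of its own at the reactant end, and from that point the calculation has a barrier of 40.8 kcal/mol in electronic energy above the minimum at the reactant end of the path at ωB97M-V/def2-TZVP//B3LYP-D3(BJ)/def2-SVP in the gas phase.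

Where does the step lead? The path ends with a reaction energy in electronic energy between the minima at the two ends of the path at ωB97M-V/def2-TZVP//B3LYP-D3(BJ)/def2-SVP in the gas phase that comes to -41.9 kcal/mol. The geometry method gives a reaction energy in electronic energy between the minima at the two ends of the path at B3LYP-D3(BJ)/def2-SVP in the gas phase that comes to -46.1 kcal/mol. The free molecules show a reaction energy in electronic energy between the separate, relaxed molecules of the two sides at ωB97M-V/def2-TZVP//B3LYP-D3(BJ)/def2-SVP in the gas phase that comes to -37.7 kcal/mol. On the overall energy of the step, the blind forecast of -56.0 kcal/mol for the reaction energy in electronic energy between the separate, relaxed molecules of the two sides at ωB97M-V/def2-TZVP//B3LYP-D3(BJ)/def2-SVP in the gas phase came out 18.3 kcal/mol too low.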